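Notes to self, starting from the drawing. The step as drawn: `c1ccc([C:3]#[N+:6][S-:8])cc1.O=C[CH:4]=[CH2:5]>>O=C[C@H:4]1[C:3](c2ccccc2)=[N:6][S:8][CH2:5]1`. On the left, C3 carries a phenyl ring and is drawn triple to N6. N6 has the formal plus charge and is joined to S8, which has the formal minus charge. In the other molecule, C4 carries the formyl group and is drawn double to C5, a methylene end.

Two bonds form, C3-C4 and S8-C5. A chain of three atoms, C3, N6 and S8, spans the two atoms C4 and C5. C4 and C5 carry different groups, so the pairing matters, and the drawing pairs C3 with C4 and S8 with C5. That places a group on each end of C3-C4: the phenyl ring on C3, the formyl group on C4. S8-C5 joins the sulfur end to the methylene end. C4-C5 drops to a single bond. C3-N6 is drawn triple on the left and double on the right. The molecule on the right holds a five-membered ring with one sulfur, one nitrogen and three carbons, and the phenyl and formyl groups stand on neighbouring ring carbons.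

As drawn, from left to right, this step is a 1,3-dipolar cycloaddition of a nitrile sulfide to an alkene.

Conventions for these notes: unless the sentence names something else, read every energy as electronic energy at B3LYP-D3(BJ)/def2-SVP in the gas phase and every barrier as measured from the complex of the two partners. The bond orders are of Wiberg's kind, in the IAO basis. The path has a single stage.

Where does the transition state lie? The transition state lies at 46% of the stretch of the path in which the bonds change. At that spot I look at C3-C4 and S8-C5: at 46% of the stretch of the path in which the bonds change, the electronic energy at B3LYP-D3(BJ)/def2-SVP in the gas phase is 10.9 kcal/mol above the complex of the two partners, with C3-C4 at 2.32 Å (bond order 0.25), S8-C5 at 2.45 Å (0.41).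

How high is the barrier? In the calculation the step has a 10.9 kcal/mol barrier above the complex of the two partners, in electronic energy at B3LYP-D3(BJ)/def2-SVP in the gas phase. Right beside it stands an 11.4 kcal/mol barrier above the complex of the two partners, in electronic energy at ωB97M-V/def2-TZVP//B3LYP-D3(BJ)/def2-SVP in the gas phase.

How far have C3-C4 and S8-C5 come at the transition state? Early or late is judged here by the bond orders: on average the two forming bonds have come 33% of their way at the transition state (early under 40%, late over 60%), which makes it early; the place on the way, in per cent of the stretch, is a second measure.

Then back to C3-C4 and S8-C5: at 76% of the stretch of the path in which the bonds change, the electronic energy at B3LYP-D3(BJ)/def2-SVP in the gas phase is 0.7 kcal/mol below the complex of the two partners, with C3-C4 at 1.93 Å (bond order 0.66), S8-C5 at 2.18 Å (0.77). At 76% of that stretch the path is not yet at its end: the energy there lies 29.9 kcal/mol above the minimum at the product end of the path. The calculation gives a -30.6 kcal/mol reaction energy between the minima at the two ends of the path, in electronic energy at B3LYP-D3(BJ)/def2-SVP in the gas phase. B3LYP-D3(BJ)/def2-SVP puts this step's reaction energy too high: on the same geometries ωB97M-V/def2-TZVP gives -41.3 kcal/mol.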